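Which groups sit on the reacting atoms in `FC(F)(F)[C:5]([CH:4]=[CH2:6])=[CH2:2].COC(=O)[C:1](Cl)=[CH2:3]>>COC(=O)[C@@:1]1(Cl)[CH2:2][C:5](C(F)(F)F)=[CH:4][CH2:6][CH2:3]1`? The molecule `[CH2:3]=[C:1](Cl)C(=O)OC` is common to both members. Its C1 carries a chlorine and the ester group, while C3 is a methylene end. The diene's four carbons run C2, C5, C4, C6, with C2 and C6 as its methylene ends. Two bonds form, C6-C3 and C2-C1. The product `COC(=O)[C@]1(Cl)CCC=C(C(F)(F)F)C1` has a six-membered ring.

The one change sits on C5. The diene above bears a trifluoromethyl group there, and `[CH2:6]=[CH:4][C:5](=[CH2:2])C` bears a methyl group. C5 forms neither new bond. It stands next to C2, the diene end that bonds to C1.

The forecaster reasoned that the chlorine and the ester group would make the dienophile electron-poor. It reasoned that the methyl group would raise the diene's highest filled orbital and narrow the gap to the dienophile's empty orbital. The forecaster argued that the trifluoromethyl group would pull density out of the diene and widen that gap. The forecaster judged that the size of that group next to C2 would further oppose the approach of C2 to C1. The forecaster concluded that the methyl member would have the lower barrier and named a gap between the two.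

Barriers are counted from the separated molecules; unless something else is named they are given in electronic energy, in the gas phase, at ωB97M-V/def2-TZVP//B3LYP-D3(BJ)/def2-SVP. The blind forecast that the methyl member would have the lower barrier does not hold: the barrier in electronic energy above the separated molecules at ωB97M-V/def2-TZVP//B3LYP-D3(BJ)/def2-SVP in the gas phase for the trifluoromethyl member, 15.1 kcal/mol, is lower than that for the methyl member, 16.9 kcal/mol. As for the size of the gap, the blind forecast of 3.0 kcal/mol for the gap by which the methyl member would lie below the other, both barriers taken in electronic energy above the separated molecules at ωB97M-V/def2-TZVP//B3LYP-D3(BJ)/def2-SVP in the gas phase, came out 4.8 kcal/mol too large.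

What separates the two members, then? Set side by side, the barrier in electronic energy above the separated molecules at ωB97M-V/def2-TZVP//B3LYP-D3(BJ)/def2-SVP in the gas phase of the trifluoromethyl member lies 1.8 kcal/mol below that of the methyl member.

Which bond should be examined at the transition states? The varied group stands next to C2, and the bond to ask about is C2-C1. In the calculation, C2-C1 at the transition state of the methyl member, 2.52 Å, is longer than that bond at the transition state of the trifluoromethyl member, 2.47 Å. Turning to the other forming bond, C6-C3 at the transition state of the trifluoromethyl member, 2.09 Å, is longer than that bond at the transition state of the methyl member, 2.04 Å.

Bond progress comes next, and by bond order is meant the Wiberg bond order in the IAO basis, at B3LYP-D3(BJ)/def2-SVP. Which bond has moved further in each member? C6-C3 is further along than C2-C1 at the transition state of the methyl member, and at the transition state of the trifluoromethyl member, C2-C1 is less advanced than C6-C3.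

How far have the two bonds come on average? The mean share of their change in bond order that the two forming bonds have made at the transition state of the methyl member, 35%, and that at the transition state of the trifluoromethyl member, 34%, are about the same. How evenly do they change? The synchronicity at the transition state of the methyl member, 0.64, is smaller than that at the transition state of the trifluoromethyl member, 0.71. Where on the path does the saddle point stand? The transition state is early in both members.

Where does the step end? The computed products give the answer: the reaction energy in electronic energy between the separate, relaxed molecules of the two sides at ωB97M-V/def2-TZVP//B3LYP-D3(BJ)/def2-SVP in the gas phase for the methyl member, -50.2 kcal/mol, is higher than that for the trifluoromethyl member, -52.8 kcal/mol.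

A second pair of barriers comes from the method that gave the geometries: the barrier in electronic energy above the separated molecules at B3LYP-D3(BJ)/def2-SVP in the gas phase for the trifluoromethyl member, 7.1 kcal/mol, is lower than that for the methyl member, 9.0 kcal/mol.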